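Two bonds have to be made in `[CH2:7]=[CH:2][CH:4]=[CH2:6].C1CC1[CH:5]=[O:3]>>C1CC1[C@H:5]1[CH2:7][CH:2]=[CH:4][CH2:6][O:3]1`: C7-C5 and C6-O3. The step drawn here, read from left to right, is a hetero-Diels-Alder reaction of a diene with a heterodienophile. The diene is butadiene, an open chain of four carbons with double bonds between C7 and C2 and between C4 and C6, joined through the single bond C2-C4. Its two termini, C7 and C6, are methylene groups, and each inner carbon, C2 and C4, carries one hydrogen and no substituent. The heterodienophile is cyclopropanecarbaldehyde: the carbonyl carbon C5 is doubly bonded to O3 and bears one hydrogen and a cyclopropyl group. O3 carries nothing beyond C5. The three-membered carbocycle is attached at C5, and none of its bonds stands among those that change. The methylene terminus C7 bonds to the carbonyl carbon C5, and the other terminus C6 bonds to the oxygen O3. The two termini of the diene carry the same groups as drawn, and the labels alone tell them apart. In the same step C5-O3 drops to a single bond, C7-C2 and C4-C6 each drop to a single bond, and C2-C4 rises to a double bond. Every atom of both reactants stays in the product, and no bond is cleaved outright. At the saddle point the reacting atoms form a ring of six atoms, and the transition state is exo. The product holds a new six-membered ring of one oxygen and five carbons, with its one double bond at C2-C4. C5 is now a stereocentre, bearing hydrogen, the cyclopropyl group, O3 and C7. Geometries from B3LYP-D3(BJ)/def2-SVP; on them electronic energies in the gas phase, barriers from the separated molecules. This step's barrier is 25.4 kcal/mol at B3LYP-D3(BJ)/def2-SVP and 28.4 kcal/mol at B3LYP-D3(BJ)/def2-TZVP: it moves by +3.0 kcal/mol. For that change the class's median is +3.9 kcal/mol over 638 steps computed alike; eight of ten lie between +3.0 kcal/mol and +4.9 kcal/mol; this step lies at the lower edge of that span. Add the class's median to a barrier at B3LYP-D3(BJ)/def2-SVP: in eight of ten or more of these steps the sum lay within 1.0 kcal/mol of the barrier at B3LYP-D3(BJ)/def2-TZVP; on a next step of the class allow for as much. On this step itself 25.4 kcal/mol with the median added gives 29.3 kcal/mol, 0.9 kcal/mol from the 28.4 kcal/mol at B3LYP-D3(BJ)/def2-TZVP: within that allowance.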